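In the reaction `CC(C)O[C:2](/[CH:4]=[N:8]/C)=[C:9](C)[CH3:7]>>CC(C)O/[C:2](=[CH:4]/[NH:8]C)[C:9](C)=[CH2:7]`, an isopropoxy group sits on C2, a methyl group sits on N8, and C9 carries two methyl groups, one of which is C7, the carbon that holds H7. The step drawn here, read from left to right, is a [1,5] sigmatropic shift of hydrogen from a methyl group, cis to the imine carbon and facing the lone pair of nitrogen, to the nitrogen of a 1-azadiene, giving a dienamine. On the left stands an open-chain imine: C4 bears one hydrogen and is double-bonded to N8, and C4 is joined by a single bond to C2, which is double-bonded to C9. N8 carries no hydrogen in this molecule. The atoms C7, C9, C2, C4 and N8 lie in sequence along a chain of five, with H7 bonded at one end. On the right stands the dienamine, also open-chain. H7 passes from C7 to N8: H7-C7 breaks and H7-N8 forms. C7-C9 rises to a double bond, C9-C2 drops to a single bond, C2-C4 rises to a double bond, and C4-N8 drops to a single bond. In the product, C7 is a methylene end with two hydrogens, and N8 has three partners: the former H7, its methyl group and C4. The nitrogen on C4 and the oxygen on C2 stand at the two ends of the new C2-C4 double bond. The geometries come from B3LYP-D3(BJ)/def2-SVP and stay the same at both levels; the energies are electronic, in the gas phase; a reaction energy is the difference between the reactant and the product, each at its lowest located minimum. The reaction energy of this step is 6.1 kcal/mol at M06-2X/def2-TZVP, 7.7 kcal/mol at ωB97M-V/def2-TZVP: a shift of +1.6 kcal/mol. In this class, with 193 steps counted, the shift has its median at +1.1 kcal/mol; +0.6 kcal/mol to +1.5 kcal/mol holds eight of ten; among those counted, this step lies over that span. On a further step of the class, its reaction energy at M06-2X/def2-TZVP plus 1.1 kcal/mol stands for the one at ωB97M-V/def2-TZVP, allowing 0.5 kcal/mol (how far that span reaches from its median); what the margin covers is the shift's spread among the counted steps, not the error of either level. Worked on this step, 6.1 kcal/mol plus 1.1 kcal/mol makes 7.2 kcal/mol; at ωB97M-V/def2-TZVP the calculation gives 7.7 kcal/mol, a gap of 0.5 kcal/mol, inside the margin; the rule aside, 1.6 kcal/mol separates the value at M06-2X/def2-TZVP from the value at ωB97M-V/def2-TZVP; since the margin is the span's longer side, a step beyond the end nearer the median can still lie inside it.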